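`COC(OC)[CH2:2][C:9][N:4](C)C`

In the reactant, the reacting atoms are two adjacent carbons, and each carries a group: C9 bears a dimethylamino group through N4, and C2 bears a dimethoxymethyl group, a carbon with two methoxy groups and one hydrogen. The reaction as drawn is `COC(OC)[CH2:2][C:9][N:4](C)C>>COC(OC)/[CH:2]=[CH:9]/[N:4](C)C`. The step drawn here, read from left to right, is a 1,2-shift of hydrogen in a singlet carbene.

The reactant is an open chain. Its carbene centre is C9, drawn with the two neighbours C2 and N4 and with no hydrogen of its own. N4 is bonded to C9 and to two methyl groups, and it bears no hydrogen. C2 is a methylene carbon, bonded to C9, to the acetal carbon of the dimethoxymethyl group and to two hydrogens, of which H2 is the one that moves. The two oxygen atoms of that group are attached to the acetal carbon, and each bears a methyl group. No atom in either drawn structure carries a formal charge, neither molecule contains a ring, and the two structures are isomers.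

The H2-C2 bond breaks, and the H2-C9 bond forms. The C2-C9 bond, single in the reactant, rises to a double bond. C9-N4 is drawn as a single bond on both sides. The dimethoxymethyl group and the two methyl groups on N4 stand unchanged in the drawing.

The product `COC(/[CH:2]=[CH:9]/[N:4](C)C)OC` is an enamine. New in it are the C2-C9 double bond and the H2-C9 bond: C9 now bears the former H2 and N4, C2 bears its remaining hydrogen and the dimethoxymethyl group, and these two carbon-bound groups stand trans across the double bond as drawn.

In this class one molecule passes through the saddle point; level, geometries and harmonic frequencies: B3LYP-D3(BJ)/def2-SVP; an ideal gas, 298.15 K, 1 atm; barriers count from the reactant at its lowest located minimum. A Gibbs free energy of activation adds to the electronic barrier the changes in zero-point energy, thermal enthalpy and, times minus the temperature, entropy. The barrier goes from 30.4 kcal/mol in electronic energy to 28.8 kcal/mol in free energy: by -1.6 kcal/mol. 117 reactions counted for the class: a median correction of -1.6 kcal/mol, four in five between -2.6 kcal/mol and -0.8 kcal/mol; here it lies inside that range. Taking 1.6 kcal/mol off the electronic barrier of each of these reactions gave the one in free energy to within 1.0 kcal/mol in at least four cases in five: the margin to keep. Here: 28.8 kcal/mol with the median correction, 28.8 kcal/mol by the calculation: 0.0 kcal/mol apart, inside the margin.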